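`FC(F)(F)c1ccc([C:4]#[CH:2])cc1.C[B:9](C)[Cl:3]>>C[B:9](C)/[C:4](c1ccc(C(F)(F)F)cc1)=[CH:2]\[Cl:3]`

`FC(F)(F)[C:4]#[CH:2].C[B:9](C)[Cl:3]>>C[B:9](C)/[C:4](C(F)(F)F)=[CH:2]\[Cl:3]`

As drawn, from left to right, either reaction is a haloboration of an alkyne, boron and the halogen adding to one side over four centres.

One thing changes between the two drawings: the group on C4. The 4-(trifluoromethyl)phenyl member has a benzene ring there, joined to C4 through one ring carbon, with a trifluoromethyl group on the ring carbon opposite that one. The trifluoromethyl member has the trifluoromethyl group straight on C4, no ring in between. In both members, then, the varied group stands on an atom that gains a bond.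

The rest is shared. Both alkynes are terminal: C2 carries a hydrogen, C4 carries the group, and C4-C2 is the triple bond. The partner in both is chlorodimethylborane, with B9 carrying two methyl groups and Cl3. Bond changes, same for both members: C4-B9 forms, C2-Cl3 forms, B9-Cl3 breaks. C4-C2 is drawn as a double bond in the product. The methyl groups on boron, the ring and the fluorines keep all their bonds as drawn.

The products are chlorinated alkenylboranes. C4 ends up holding B9 with its two methyl groups plus the varied group, C2 holds Cl3 and its hydrogen, and B9 and Cl3 are drawn cis across the double bond.

Gaps of 1.0 kcal/mol or less are left uncalled; for either member a barrier is the height above the separated molecules; each structure is the one optimised in the gas phase, with the solvent model added by a single-point calculation; the numbers compared are electronic energies at B3LYP-D3(BJ)/def2-SVP.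

The 4-(trifluoromethyl)phenyl member comes to a barrier of 19.4 kcal/mol in the gas phase, the trifluoromethyl member to one of 15.9 kcal/mol; between the two lies a gap of 3.5 kcal/mol, the trifluoromethyl member being the lower.

In a conductor-like polarizable continuum model of toluene, the 4-(trifluoromethyl)phenyl member has a barrier of 19.3 kcal/mol and the trifluoromethyl member one of 15.7 kcal/mol, a gap of 3.6 kcal/mol with the trifluoromethyl member as the lower.

Going from the gas phase to the conductor-like model of toluene, the barrier of the 4-(trifluoromethyl)phenyl member moves by -0.1 kcal/mol, that of the trifluoromethyl member by -0.2 kcal/mol; the trifluoromethyl member's barrier less the 4-(trifluoromethyl)phenyl member's makes a gap of -3.5 kcal/mol before the change and of -3.6 kcal/mol after, a move of 0.1 kcal/mol.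

With 50 pairs of 59 reactions of this class counted, a single barrier moves by a median of 1.9 kcal/mol, the gap of a pair by a median of 0.2 kcal/mol, signs left aside; eight of ten gaps stay within 1.0 kcal/mol; taken over the 34 pairs whose gap is called in the gas phase: the same order in the conductor-like model of toluene in 32, the other order in none, too close to call in 2; this pair is among those counted.

As for a further pair of this class, the gap in the conductor-like model of toluene is estimated as the gap in the gas phase, plus or minus 1.0 kcal/mol in eight cases of ten; a barrier by itself moves by 1.9 kcal/mol in the median, at least twice as far as a gap (0.2 kcal/mol); none of these numbers says how accurate the continuum model is.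

Worked on this pair: a move of 0.1 kcal/mol, within the allowance of 1.0 kcal/mol; the trifluoromethyl member has the lower barrier in the gas phase and in the conductor-like model of toluene alike: the order holds.

How often such an estimate holds was counted on some computed cases of the class; for further cases it may hold less often.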